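The reaction as drawn, `CC(=O)[N-:2]/[N+:9](C)=[N:1]/C(F)(F)F.FC(F)[C:5]#[CH:3]>>CC(=O)[N:2]1[N:9](C)[N:1](C(F)(F)F)[CH:3]=[C:5]1C(F)F`, calls for two new bonds, N1-C3 and N2-C5; bonds that break outright are absent from the drawing. Two molecules on the left become one on the right. The step drawn here, read from left to right, is a 1,3-dipolar cycloaddition of an azimine to an alkyne.

The azimine `CC(=O)[N-:2]/[N+:9](C)=[N:1]/C(F)(F)F` is an open chain of three nitrogen atoms, N2, N9 and N1. N2, at one end, bears the formal negative charge and an acetyl group, joined through its carbonyl carbon. N9, in the middle, bears the formal positive charge and a methyl group. N1, at the other end, is double-bonded to N9 and carries a trifluoromethyl group. The alkyne `[CH:3]#[C:5]C(F)F` has a terminal triple bond between C3 and C5: C3 bears one hydrogen, and C5 bears a difluoromethyl group and has no hydrogen.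

The product `CC(=O)[N:2]1[C:5](C(F)F)=[CH:3][N:1](C(F)(F)F)[N:9]1C` is a neutral molecule with a five-membered ring, made up of N2, N9, N1, C3 and C5. The end atoms N1 and N2 take up the new bonds, and N9 takes up neither. The pairing drawn joins N1, with its trifluoromethyl group, to C3, with its hydrogen, and joins N2, with its acetyl group, to C5, with its difluoromethyl group. The acetyl and difluoromethyl groups therefore stand on neighbouring ring atoms. N1-N9 drops to a single bond. C3-C5, a triple bond on the left, is a double bond in the ring. The formal charges on N2 and N9 are gone, and each of the three ring nitrogens has three single bonds.

By reaction energy is meant the difference between the separate, relaxed molecules of the two sides; electronic energies in the gas phase are used throughout; only the level of the energy changes: the geometries are those of B3LYP-D3(BJ)/def2-SVP. This step's reaction energy is -69.0 kcal/mol at M06-2X/def2-TZVP and -70.3 kcal/mol at ωB97M-V/def2-TZVP, a shift of -1.3 kcal/mol. For this class (413 counted steps), the same change of level shifts the reaction energy by -2.8 kcal/mol in the median, by -3.7 kcal/mol to -1.8 kcal/mol in eight of ten; among those counted, this step lies over that span. For a further step of this class, take 2.8 kcal/mol off its reaction energy at M06-2X/def2-TZVP to estimate the one at ωB97M-V/def2-TZVP; the margin is 1.0 kcal/mol (how far the span above reaches from its median); the margin is on the shift between the two levels alone, not on how accurate either level is. For this step the rule yields -69.0 kcal/mol less 2.8 kcal/mol, that is -71.8 kcal/mol, against -70.3 kcal/mol at ωB97M-V/def2-TZVP; the difference, 1.5 kcal/mol, is outside the margin.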